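`C/[N+:2]([O-:8])=[CH:6]/c1ccccc1F.FC(F)[C:5]#[CH:3]`

Right, the structures. In the left-hand molecule, N2 carries a methyl group and a formal positive charge. O8 is bonded to N2 and carries a formal negative charge. C6 is double-bonded to N2, and it bears one hydrogen and a phenyl ring with a fluorine beside the point of attachment. In the right-hand molecule, C3 is the terminal alkyne carbon with its hydrogen, and C5 bears a difluoromethyl group. I write the step down: `C/[N+:2]([O-:8])=[CH:6]/c1ccccc1F.FC(F)[C:5]#[CH:3]>>C[N:2]1[O:8][CH:3]=[C:5](C(F)F)[C@H:6]1c1ccccc1F`. As drawn, from left to right, this step is a 1,3-dipolar cycloaddition of a nitrone to an alkyne.

Now the bonds, read off the drawing. C6-C5 forms. O8-C3 forms. C6-N2 drops to a single bond. C5-C3 is a triple bond on the left and a double bond on the right. The product holds a five-membered ring. I walk round it: N2, O8, C3, C5, C6, and back to N2. C6 carries four different groups in the product, and the drawing fixes its configuration. N2 keeps its methyl group. C5 keeps its difluoromethyl group. C3 keeps its hydrogen. Both formal charges are gone on the right.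

That is all the drawing tells me. The rest needs the calculation, and I fix my terms now. By bond order is meant the Wiberg bond order in the IAO basis. Unless something else is named, barriers are counted from the complex of the two partners and given in electronic energy, in the gas phase, at B3LYP-D3(BJ)/def2-SVP.

I start at the reactant end. The atoms to watch are C6 and C5, and then O8 and C3. The point at 4% of the stretch of the path in which the bonds change has an electronic energy at B3LYP-D3(BJ)/def2-SVP in the gas phase of 7.9 kcal/mol above the complex of the two partners, with 2.67 Å for C6-C5 (bond order 0.06), 2.41 Å for O8-C3 (0.09).

Where does the transition state lie? 43% of the stretch of the path in which the bonds change lies before the transition state.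

How far have the two forming bonds come there? Early or late is judged here by the bond orders: on average the two forming bonds have come 32% of their way at the transition state (early under 40%, late over 60%), which makes it early; the place on the way, in per cent of the stretch, is a second measure.

How high does the path climb? The calculation gives a barrier that comes to 16.1 kcal/mol in electronic energy above the complex of the two partners at B3LYP-D3(BJ)/def2-SVP in the gas phase. Beside it stands a barrier that comes to 17.5 kcal/mol in electronic energy above the complex of the two partners at ωB97M-V/def2-TZVP//B3LYP-D3(BJ)/def2-SVP in the gas phase.

Along the path the bonds change in one stage.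

I move on along the path. The bonds to look at are again C6-C5 and O8-C3. The point at 51% of the stretch of the path in which the bonds change has an electronic energy at B3LYP-D3(BJ)/def2-SVP in the gas phase of 15.1 kcal/mol above the complex of the two partners, with 2.15 Å for C6-C5 (bond order 0.41), 1.91 Å for O8-C3 (0.50). From the point at 51% of that stretch the energy has 55.5 kcal/mol yet to fall to the minimum at the product end of the path. The calculation finds a reaction energy of -40.4 kcal/mol in electronic energy between the minima at the two ends of the path at B3LYP-D3(BJ)/def2-SVP in the gas phase.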